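The azide `N#CC[N:4]=[N+:8]=[N-:1]` carries a cyanomethyl group on N4, and its chain of three nitrogens runs from N4 through N8 to N1, an end with no substituent. The alkene `C[C:9](C#N)=[CH2:7]` has both of its substituents, a methyl group and a cyano group, on C9, while C7 is an unsubstituted methylene end. The two molecules are drawn as going to `C[C@:9]1(C#N)[N:4](CC#N)[N:8]=[N:1][CH2:7]1`. As drawn, from left to right, this step is a 1,3-dipolar cycloaddition of an azide to an alkene.

The azide as drawn has a formal positive charge on N8 and a formal negative charge on N1, and the alkene has no formal charges. Two bonds form, each joining an end of the nitrogen chain to a carbon of the alkene. N4-C9 forms between the nitrogen that holds the cyanomethyl group and the carbon that holds the methyl and cyano groups. N1-C7 forms between the unsubstituted nitrogen and the methylene carbon. The substituted end of each molecule is thereby joined to the substituted end of the other. N4-N8 drops to a single bond, and C9-C7 drops to a single bond. N8-N1 is drawn as a double bond on both sides of the arrow. No atom leaves, and neither cyano group changes its bonds as drawn.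

New in the product is a five-membered ring of three nitrogens and two carbons, with no formal charges. N4 now bears three single bonds, to N8, to C9 and to the cyanomethyl group. C9 now bears four different substituents, and the drawing gives it a defined configuration. C7 is now a ring methylene bonded to N1.

Both barriers are electronic energies in the gas phase, counted from the separated molecules, on geometries from B3LYP-D3(BJ)/def2-SVP. From M06-2X/def2-TZVP to ωB97M-V/def2-TZVP this step's barrier goes from 21.4 kcal/mol to 19.2 kcal/mol: by -2.2 kcal/mol. The class's own record, 443 steps computed alike: a median move of -2.4 kcal/mol, eight of ten from -2.7 kcal/mol to -1.9 kcal/mol: this step lies inside that span. What to allow for on a next step of this class computed alike: 0.5 kcal/mol around the barrier at M06-2X/def2-TZVP with the class's median added, as in eight of ten or more of these steps. For this step too the sum came within the allowance: 19.0 kcal/mol, 0.2 kcal/mol from its barrier at ωB97M-V/def2-TZVP.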